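`C[N@@+:2](c1ccccc1Cl)([CH2:4][C:6]#[CH:3])[O-:5]>>C[N:2](c1ccccc1Cl)[O:5][CH:3]=[C:6]=[CH2:4]`

`C[N@@+:2](c1ccccc1)([CH2:4][C:6]#[CH:3])[O-:5]>>C[N:2](c1ccccc1)[O:5][CH:3]=[C:6]=[CH2:4]`

The two reactions shown share their class: either one, taken from left to right as drawn, is a [2,3] shift of propargylamine N-oxides to O-allenyl hydroxylamines.

Same in both reactions: the methyl group on N2, the oxygen O5 on N2, and the three-carbon chain C4, C6, C3. On the left-hand side of each stands a propargylamine N-oxide: N2 carries a formal positive charge, O5 a formal negative charge, and the chain hangs from N2 through the methylene carbon C4, with a triple bond between C6 and the terminal carbon C3. On the right-hand side of each stands an O-allenyl hydroxylamine: N2 and O5 carry no formal charge, and the chain hangs from O5 through C3, with C3, C6 and C4 making up the allene. For both the 2-chlorophenyl member and the phenyl member, C3-O5 forms and C4-N2 breaks. C6-C4 rises to a double bond, and C3-C6 goes from triple to double as drawn. The one changed group is the aryl group on N2: 2-chlorophenyl in the 2-chlorophenyl member, phenyl in the phenyl member. On both sides it is bonded directly to N2, an atom whose bond to C4 is lost. In the 2-chlorophenyl member the chlorine is three bonds from N2, on the ring carbon next to the one bonded to N2.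

The four numbers rest on the structures optimised in the gas phase; a reaction energy is, for both members, the difference between the reactant and the product, each at its lowest located minimum, left-hand side subtracted from right-hand side; what is compared throughout is the electronic reaction energy at B3LYP-D3(BJ)/def2-SVP; lower means more negative or less positive, and a lower member is named only where the two differ by more than 1.0 kcal/mol.

In the gas phase, -27.4 kcal/mol is computed as the reaction energy of the 2-chlorophenyl member, -25.5 kcal/mol as that of the phenyl member; the difference comes to 1.9 kcal/mol, and the lower value belongs to the 2-chlorophenyl member.

The reaction energies in a conductor-like polarizable continuum model of acetonitrile are -21.1 kcal/mol (the 2-chlorophenyl member) and -19.7 kcal/mol (the phenyl member); the two differ by 1.4 kcal/mol, with the 2-chlorophenyl member the lower.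

Subtracting the 2-chlorophenyl member's reaction energy from the phenyl member's gives the energy of a formal exchange: the phenyl member's reaction forwards, the 2-chlorophenyl member's backwards.

The shifts from the gas phase to the conductor-like model of acetonitrile are +6.3 kcal/mol (the 2-chlorophenyl member) and +5.8 kcal/mol (the phenyl member); with its sign, the difference is +1.9 kcal/mol before and +1.4 kcal/mol after the change, 0.5 kcal/mol apart.

In this class, where 46 pairs of 36 reactions are counted, signs aside, the median is 6.5 kcal/mol for a reaction energy's shift and 0.4 kcal/mol for a difference's change, and 0.9 kcal/mol bounds the change in eight pairs out of ten; a lower member is named in the gas phase in 25 pairs; in the conductor-like model of acetonitrile that member stays lower in 22, gives way in none, and the call is too close in 3; this pair was itself counted for the class.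

Looking ahead to the next pair of this class, take the difference as it stands in the gas phase and use that value in the conductor-like model of acetonitrile: eight pairs out of ten stay within 0.9 kcal/mol; of the 25 ranked pairs the ranking survives in 22; one reaction energy alone shifts by 6.5 kcal/mol in the median, at least double the 0.4 kcal/mol of a difference; the 0.9 kcal/mol reflects how the differences scatter, not how accurate the continuum model is.

This pair: a change of 0.5 kcal/mol in the difference, within the 0.9 kcal/mol that covers eight pairs in ten; the ranking is the same both times: the 2-chlorophenyl member lies lower in the gas phase and in the conductor-like model of acetonitrile.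

How often such an estimate holds was counted on some computed cases of the class; for further cases it may hold less often.

For steps of this kind the more reliable ωB97M-V/def2-TZVP puts the gas-phase reaction energy about 6 kcal/mol higher than B3LYP-D3(BJ)/def2-SVP does.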